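Bonds to make and break in `[N-:1]=[N+:3]=[O:7].c1ccc(C[C:5]#[CH:2])nc1>>c1ccc(C[c:5]2[o:7][n:3][n:1][cH:2]2)nc1`: O7-C5 and N1-C2 have to be made, C5-C2 drops to a double bond, and O7-N3 drops to a single bond. The step drawn here, read from left to right, is a 1,3-dipolar cycloaddition of nitrous oxide to an alkyne. Nitrous oxide is a three-atom chain running N1, N3, O7: N1 carries the formal minus charge, N3 the formal plus charge, and O7 is the terminal oxygen, drawn double-bonded to N3. The alkyne is terminal, with C5-C2 drawn as its triple bond. C2 bears the alkyne hydrogen and C5 bears a methylene group. That methylene links the alkyne to a pyridine ring, at the ring carbon next to the ring nitrogen. New in the product is a five-membered ring of two carbons, two nitrogens and one oxygen, closed by O7-C5 and N1-C2. The oxygen O7 now sits on the carbon with the methylene arm, N1 sits on the carbon with the hydrogen, and the formal charges are gone. Gas phase, electronic energies, barriers from the separated molecules; the geometries come from B3LYP-D3(BJ)/def2-SVP. This step's barrier reads 23.4 kcal/mol at B3LYP-D3(BJ)/def2-SVP and 28.8 kcal/mol at ωB97M-V/def2-TZVP, a move by +5.4 kcal/mol. In its class the 119 steps computed alike have a median move of +5.5 kcal/mol; eight of ten moves range from +5.1 kcal/mol to +5.8 kcal/mol: this step lies inside that span. For a next step computed alike expect the barrier at ωB97M-V/def2-TZVP within 0.4 kcal/mol of its barrier at B3LYP-D3(BJ)/def2-SVP plus the class's median: eight of ten or more of the steps counted came within the allowance. This step's own barriers, 23.4 kcal/mol at B3LYP-D3(BJ)/def2-SVP and 28.8 kcal/mol at ωB97M-V/def2-TZVP, differ by 5.4 kcal/mol; the median puts the sum at 28.9 kcal/mol, a distance of 0.1 kcal/mol: within the allowance. This step is itself among the 119 steps counted.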